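Student: Which bonds change when this bridged ketone gives up its carbonyl carbon?

Tutor: Look at the groups on the ring carbons beside the bridgeheads. In `CCO[C:5]1=[C:1](C(F)(F)F)[C@@H:8]2CC[C@H:7]1[C:3]2=[O:6]` an ethoxy group sits on C5 and a trifluoromethyl group on C1, and these two carbons share the drawn double bond. C5 stands next to the bridgehead C7, C1 stands next to the bridgehead C8, and each bridgehead carries one hydrogen. The whole reaction as drawn is `CCO[C:5]1=[C:1](C(F)(F)F)[C@@H:8]2CC[C@H:7]1[C:3]2=[O:6]>>CCO[C:5]1=[CH:7]CC[CH:8]=[C:1]1C(F)(F)F.[C-:3]#[O+:6]`. The step drawn here, read from left to right, is a cheletropic loss of carbon monoxide from a cyclic ketone to a diene.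

The reactant is a bicyclic ketone: a six-membered carbon ring spanned by a one-carbon carbonyl bridge. That bridge is C3, bonded to C7 and C8 and double-bonded to O6. A chain of two methylene groups also links the bridgeheads. Two bonds break: C8-C3 and C7-C3. C3 and O6 leave as carbon monoxide, where C3-O6 is drawn as a triple bond, with a formal minus charge on C3 and a formal plus charge on O6. On the ring, C8-C1 rises to a double bond, C5-C7 rises to a double bond, and C1-C5 drops to a single bond. In the diene `CCO[C:5]1=[CH:7]CC[CH:8]=[C:1]1C(F)(F)F`, the ethoxy group stands on the C5-C7 double bond and the trifluoromethyl group on the C8-C1 double bond.

Barriers are heights above the reactant at its lowest located minimum; all barriers rest on electronic energies from B3LYP-D3(BJ)/def2-SVP; every structure stays as optimised in the gas phase; a solvent model changes the energy alone. This step's barrier stands at 35.9 kcal/mol in the gas phase and at 36.1 kcal/mol in a conductor-like polarizable continuum model of acetonitrile: a change of +0.2 kcal/mol. Among the steps counted for the class, 453 in all, the same change of medium shifts the barrier by +1.9 kcal/mol in the median, and by +1.0 kcal/mol to +2.4 kcal/mol in eight of ten; this step is one of the counted; it lies below that span. Should a further step of the class come up, add 1.9 kcal/mol to the value in the gas phase, and the result estimates that step's barrier in the conductor-like model of acetonitrile; that estimate has a margin of 0.9 kcal/mol, the span's greatest distance from the median; what the margin covers is the shift's spread among the counted steps, not a model's error. This step's barrier by the rule is 35.9 kcal/mol plus 1.9 kcal/mol, which is 37.8 kcal/mol, beside 36.1 kcal/mol computed in the conductor-like model of acetonitrile, so that 1.7 kcal/mol lies between the two, outside the margin; the barrier in the gas phase, left as it is, lies 0.2 kcal/mol from the value computed in the conductor-like model of acetonitrile: nearer than the rule's estimate.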